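`O=[C:6]=[CH:5]F.C1CC([CH:3]=[O:7])C1>>O=[C:6]1[C@H:5](F)[C@@H:3](C2CCC2)[O:7]1`

`C[CH:5]=[C:6]=O.C1CC([CH:3]=[O:7])C1>>C[C@@H:5]1[C:6](=O)[O:7][C@H:3]1C1CCC1`

The pair shown is made of two reactions of a single class: from left to right as drawn, a [2+2] cycloaddition of a ketene with a carbonyl compound to a beta-lactone each time.

One group is swapped between the two: the fluoro member has a fluorine atom where the methyl member has a methyl group. On the left-hand side of each reaction stand two molecules, a ketene and an aldehyde. The aldehyde is the same in both: its carbonyl carbon C3, double-bonded to O7, carries a cyclobutyl ring. In the ketene, C5 is double-bonded to C6, and C6 is in turn double-bonded to its own oxygen atom. On the right-hand side of each reaction stands one molecule, a beta-lactone with a four-membered ring. The ring atoms are C3, C5, C6 and O7. Two bonds are new there: C5-C3 forms between the two carbons, and C6-O7 forms between the ketene's central carbon and the aldehyde's oxygen. Gone are the double bonds C5-C6 and C3-O7: each drops to a single bond. The swapped group sits directly on C5, an atom whose bonds change, on both sides. On the left-hand side, that atom is the ketene carbon double-bonded to C6. On the right-hand side, it is the ring carbon bonded to C3 and C6.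

Lower means more negative or less positive, and a lower member is named only where the two differ by more than 1.0 kcal/mol; right-hand side less left-hand side, taken between the separate, relaxed molecules of the two sides: that is either member's reaction energy; the same structures, those optimised in the gas phase, are used in both media; the four reaction energies are electronic energies, computed at B3LYP-D3(BJ)/def2-SVP.

Taken in the gas phase, the reaction energy is -45.7 kcal/mol in the fluoro member's case and -35.5 kcal/mol in the methyl member's; the fluoro member's reaction energy is the lower of the two, by 10.2 kcal/mol.

The fluoro member's reaction energy in a conductor-like polarizable continuum model of acetonitrile amounts to -45.5 kcal/mol, the methyl member's to -35.6 kcal/mol; the fluoro member's reaction energy is the lower of the two, by 9.9 kcal/mol.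

Subtracting the fluoro member's reaction energy from the methyl member's gives the energy of a formal exchange: the methyl member's reaction forwards, the fluoro member's backwards.

Between the gas phase and the conductor-like model of acetonitrile the shifts in reaction energy are +0.2 kcal/mol for the fluoro member, -0.1 kcal/mol for the methyl member; with its sign, the difference is +10.2 kcal/mol before and +9.9 kcal/mol after the change, 0.3 kcal/mol apart.

For this class the count runs over 461 pairs, which draw on 357 reactions: signs aside, the median is 0.5 kcal/mol for a reaction energy's shift and 0.3 kcal/mol for a difference's change, and 0.8 kcal/mol bounds the change in eight pairs out of ten; 393 pairs can be ranked in the gas phase, and in the conductor-like model of acetonitrile the ranking is unchanged in 383, reversed in none and lost, as too close, in 10; this pair was itself counted.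

For one more pair from the class, take the difference in the conductor-like model of acetonitrile to be its value in the gas phase: within 0.8 kcal/mol of that value eight times out of ten; the lower member stays the lower in 383 of 393 pairs that can be ranked; single reaction energies are shifted more, but less than twice as much: 0.5 kcal/mol against 0.3 kcal/mol in the median; the accuracy of the continuum model is not what these counts test.

Carried over unchanged, this pair's difference would be off by 0.3 kcal/mol, within the 0.8 kcal/mol allowed; and the fluoro member keeps the lower reaction energy from the gas phase to the conductor-like model of acetonitrile.

How often such an estimate holds was counted on some computed cases of the class; for further cases it may hold less often.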